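Looking at `C[C@@:6]12[N:11]=[N:9][C@@H:8]([N:2]=[N:4]1)[C:5](C)=[C:3]2Br>>C[c:6]1[n:11][n:9][cH:8][c:5](C)[c:3]1Br.[N:2]#[N:4]`, the forecaster thought of a ring that would flatten and of a dinitrogen molecule that would leave.

As drawn, from left to right, this step is a retro-Diels-Alder loss of dinitrogen from the bicyclic adduct of an azine and an alkyne.

I read the drawing before anything else. C6 and C8 are the bridgeheads. C6 carries a methyl group. C8 carries a hydrogen. Three links join these two atoms. The first link is the azo bridge, with N4 on C6 and N2 on C8. The second link is the other azo unit, with N11 on C6 and N9 on C8. The third link is a carbon-carbon double bond, with C3 on C6 and C5 on C8. C3 bears the bromine and C5 bears a methyl group. I commit to the bond count now: C6-N4 and N2-C8 break. The ring that stays has six atoms. It holds C6, N11, N9, C8, C5 and C3, and it ends up as `Cc1cnnc(C)c1Br`. N4 and N2 leave as `N#N`.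

Now the forecast. The forecaster reasoned that a ring turning aromatic and a new triple bond would make the step strongly downhill. It reasoned that so strong a driving force should give an early transition state. It expected the two breaking bonds to be only moderately stretched from their single-bond lengths. The forecaster expected C6-N4 to stretch slightly more than N2-C8 because the methyl group on C6 should carry incipient radical or cationic character better than the hydrogen on C8. The forecaster reasoned that the barrier should be low for a bond-breaking process because the transition state should already enjoy part of the stabilization from the ring and the triple bond.

That closes the forecast. I turn to the calculation, and I take one question at a time.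

What follows is electronic energy at ωB97M-V/def2-TZVP on geometries from B3LYP-D3(BJ)/def2-SVP in the gas phase, with each barrier counted from the minimum at the reactant end of the path, wherever nothing else is named.

What separates the two ends of the path? The calculation gives a -64.8 kcal/mol reaction energy at ωB97M-V/def2-TZVP//B3LYP-D3(BJ)/def2-SVP in the gas phase, in electronic energy, between the minima at the two ends of the path.

How high is the pass between them? The climb comes out as a barrier of 1.9 kcal/mol at ωB97M-V/def2-TZVP//B3LYP-D3(BJ)/def2-SVP in the gas phase, in electronic energy, above the minimum at the reactant end of the path. The blind forecast of 18.0 kcal/mol for the barrier in electronic energy above the minimum at the reactant end of the path at ωB97M-V/def2-TZVP//B3LYP-D3(BJ)/def2-SVP in the gas phase was 16.1 kcal/mol too high.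

Now the geometry of the two breaking bonds. Take C6-N4. The optimised reactant has C6-N4 measuring 1.53 Å at the reactant end of the path, and the stretch leads to C6-N4 measuring 1.69 Å at the transition state. The forecast of 2.05 Å for C6-N4 was 0.36 Å too long.

Now N2-C8. The reactant has N2-C8 measuring 1.52 Å at the reactant end of the path, and the path goes on to N2-C8 measuring 1.67 Å at the transition state. The forecast of 1.97 Å for N2-C8 was 0.30 Å too long.

What does the path look like as a whole? The path runs in one stage, and along the path C6-N4 and N2-C8 change together.

Next I want the electrons, bond by bond. The bond orders are of Wiberg's kind, in the IAO basis and the charges are IAO charges, at B3LYP-D3(BJ)/def2-SVP. The pair that breaks shows C6-N4 with a bond order of 0.70 at the transition state and N2-C8 with a bond order of 0.73. The departing unit has N4-N2 with a bond order of 2.19. Inside the ring I find N9-N11 with a bond order of 1.83, C6-N11 with a bond order of 1.02 and C8-N9 with a bond order of 1.04.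

How far has each breaking bond come? C6-N4 has made 22% of its change in bond order, and N2-C8 has made 21% of its change in bond order. On average the two breaking bonds stand at 21% of their change in bond order. The blind forecast that the transition state would be early holds: this is an early transition state.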